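At the reactant end of the path stand two ketenes, `O=[C:5]=[CH:8]F` with fluorine and `BrC=[C:2]=[O:3]` with bromine, and no bond has started to change there. The step to read is `O=[C:5]=[CH:8]F.BrC=[C:2]=[O:3]>>O=[C:5]1[C@H:8](F)/[C:2](=C/Br)[O:3]1`.

Take the fluorine ketene. C5 is the middle carbon of a chain of two double bonds, with an unlabelled oxygen on one side and C8 on the other. C8 carries the fluorine and one hydrogen. The bromine ketene is built the same way: C2 is its middle carbon, O3 is its oxygen, and the carbon at the other end carries the bromine and one hydrogen.

The drawn product holds a four-membered ring. Going round it, one meets C5, C8, C2 and O3. C5 keeps its unlabelled oxygen as a carbonyl group, C8 keeps its fluorine and hydrogen, and C2 carries a double bond outside the ring to the carbon with the bromine. Two bonds must form for this: C8-C2 forms between the two molecules, and C5-O3 closes the ring. Two double bonds go as well: C8-C5 drops to a single bond, and C2-O3 drops to a single bond. The fluorine ketene gives up its carbon-carbon double bond, the bromine ketene its carbon-oxygen double bond.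

The step drawn here, read from left to right, is a [2+2] cycloaddition of two ketenes to a 4-alkylidene beta-lactone (the diketene type).

A chemist looking at this drawing has three things to ask. Where on the path does the transition state lie? How high is it? And do C8-C2 and C5-O3 form together or one after the other?

One convention comes ahead of any number: unless something else is named, an energy here is an electronic energy at B3LYP-D3(BJ)/def2-SVP in the gas phase, and a barrier is counted from the complex of the two partners. Likewise, bond orders are Wiberg bond orders in the IAO basis.

Now to the molecule on the climb. The places to look at are the gap between C8 and C2 and the gap between C5 and O3, where the new bonds have to appear. In the calculation, at 25% of the stretch of the path in which the bonds change the electronic energy at B3LYP-D3(BJ)/def2-SVP in the gas phase is 13.0 kcal/mol above the complex of the two partners, with C8-C2 at 1.89 Å (bond order 0.43), C5-O3 at 2.69 Å (0.08).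

Next, the top of the climb. On the path as computed, the transition state comes at 27% of the stretch of the path in which the bonds change. Judged by how far the bond changes have come, the transition state is early. The height of that top is a 13.1 kcal/mol barrier in electronic energy above the complex of the two partners at B3LYP-D3(BJ)/def2-SVP in the gas phase. Right beside it comes a 13.2 kcal/mol barrier in electronic energy above the complex of the two partners at ωB97M-V/def2-TZVP//B3LYP-D3(BJ)/def2-SVP in the gas phase.

Now the two new bonds, side by side. Do they change in one stretch of the path, and in which sequence? Along the path the bonds change in one stage. Along the path C8-C2 changes before C5-O3. C8-C2 is half changed at 27% of the stretch of the path in which the bonds change, and C5-O3 is half changed at 70% of that stretch.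

Past the top, the thing to look at is the ring. On this side of the top, at 75% of the stretch of the path in which the bonds change the electronic energy at B3LYP-D3(BJ)/def2-SVP in the gas phase is 7.2 kcal/mol below the complex of the two partners, with C8-C2 at 1.52 Å (bond order 0.90), C5-O3 at 1.81 Å (0.57). At 75% of that stretch the path is not yet at its end: the energy there lies 29.6 kcal/mol above the minimum at the product end of the path. The step as drawn carries a -36.8 kcal/mol reaction energy in electronic energy between the minima at the two ends of the path at B3LYP-D3(BJ)/def2-SVP in the gas phase.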